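`Fc1cccc([C@H:8]2[CH:1]=[CH:3][CH2:4]2)c1`

A fluorophenyl group sits on C8, the one carbon of the four-membered ring that bears a substituent, in the step drawn as `Fc1cccc([C@H:8]2[CH:1]=[CH:3][CH2:4]2)c1>>Fc1cccc(/[CH:8]=[CH:1]\[CH:3]=[CH2:4])c1`. As drawn, from left to right, this step is an electrocyclic ring opening of a cyclobutene. The ring of the reactant runs C8, C1, C3, C4 and back to C8. C8 is a stereocentre with a defined configuration as drawn; besides the aryl group it carries one hydrogen and its two ring bonds, to C1 and to C4. On one side of it stands C1, which bears one hydrogen and is double-bonded to C3, a carbon that also bears one hydrogen. On the other side stands C4, a methylene carbon with two hydrogens and no further substituent, joined by single bonds to C3 and to C8. The fluorine sits on the benzene ring, meta to the carbon that holds C8, and no atom of that ring is among the reacting atoms. Four bonds change in this step. C8-C4 breaks, which opens the ring, and no new connection between atoms forms. C8-C1 rises to a double bond, C3-C4 rises to a double bond, and C1-C3 drops to a single bond. The product `[CH2:4]=[CH:3]/[CH:1]=[CH:8]\c1cccc(F)c1` is an open-chain diene whose new features are the double bonds C8-C1 and C3-C4. C8 now bears the aryl group and one hydrogen, and C4 is a methylene end. As drawn, the aryl group and C3 stand on the same side of the double bond C8-C1, and no stereocentre remains. Barriers from the reactant at its lowest located minimum, in electronic energy, in the gas phase, on geometries optimised at B3LYP-D3(BJ)/def2-SVP. The barrier of this step: 39.1 kcal/mol at M06-2X/def2-TZVP; 39.7 kcal/mol at ωB97M-V/def2-TZVP; the move, +0.6 kcal/mol. Of its class 208 steps are computed alike: for them that move has a median of +0.3 kcal/mol, and eight of ten lie between 0.0 kcal/mol and +0.9 kcal/mol: this step lies inside that span. Between M06-2X/def2-TZVP and ωB97M-V/def2-TZVP the class's median move is small, +0.3 kcal/mol: on a next step of this class computed alike it is the allowance that counts: 0.6 kcal/mol around the barrier at M06-2X/def2-TZVP with the median added, as in eight of ten or more of these steps. This step's own sum, 39.4 kcal/mol, misses its barrier at ωB97M-V/def2-TZVP by 0.3 kcal/mol: within the allowance.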